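`CCOC(=O)C[S:5]C.C#C[CH2:9][Br:1]`

S5 carries a methyl group and a methylene that leads on to an ethyl ester. C9 is a methylene with Br1 on one side and the alkyne on the other. That is my starting point. Here is the step as drawn: `CCOC(=O)C[S:5]C.C#C[CH2:9][Br:1]>>C#C[CH2:9][S@@+:5](C)CC(=O)OCC.[Br-:1]`. The step drawn here, read from left to right, is a bimolecular alkylation of a sulfide by an alkyl halide to a sulfonium salt. Two bonds change. S5-C9 forms. C9-Br1 breaks. Sulfur ends up with a formal positive charge and bromine leaves as bromide. The triple bond, the ester and the methyl group stay as drawn on both sides.

Now the forecaster's view, before any number. The forecaster pictured sulfur attacking C9 from the side opposite Br1. The forecaster expected one transition state and a path in one stage. The ester group should pull electron density from sulfur and raise the barrier somewhat. The triple bond should spread the partial positive charge at C9 and pull the barrier down. The forecaster argued from these two effects to an estimate of the barrier. The forecaster reasoned that neutral partners would give an ion pair, so the transition state should lie late. C9-Br1 was expected to change a little earlier than S5-C9.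

I commit to nothing yet. Energies come next. Unless something else is named, an energy here is an electronic energy at B3LYP-D3(BJ)/ma-def2-SVP (with p functions on hydrogen) in a conductor-like polarizable continuum model of acetonitrile, and a barrier is counted from the complex of the two partners; the geometries were optimised in that medium too. Bond orders are Wiberg bond orders in the IAO basis and charges are IAO charges.

I watch S5-C9 and C9-Br1 along the path. 23% into the stretch of the path in which the bonds change, the electronic energy at B3LYP-D3(BJ)/ma-def2-SVP (with p functions on hydrogen) in a conductor-like polarizable continuum model of acetonitrile stands at 8.9 kcal/mol above the complex of the two partners; S5-C9 is 2.84 Å long (bond order 0.12), C9-Br1 is 2.35 Å long (0.67). Where does the transition state lie? The transition state comes at 52% of the stretch of the path in which the bonds change. I read the same two bonds, S5-C9 and C9-Br1, at that place. 52% into the stretch of the path in which the bonds change, the electronic energy at B3LYP-D3(BJ)/ma-def2-SVP (with p functions on hydrogen) in a conductor-like polarizable continuum model of acetonitrile stands at 13.3 kcal/mol above the complex of the two partners; S5-C9 is 2.52 Å long (bond order 0.37), C9-Br1 is 2.66 Å long (0.35). The point at 52% of that stretch is not the path's end: its energy stands 17.2 kcal/mol above the minimum at the product end of the path. The calculation finds a reaction energy in electronic energy between the minima at the two ends of the path at B3LYP-D3(BJ)/ma-def2-SVP (with p functions on hydrogen) in a conductor-like polarizable continuum model of acetonitrile that comes to -3.9 kcal/mol.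

How high is the barrier? The calculation gives a 13.3 kcal/mol barrier in electronic energy above the complex of the two partners at B3LYP-D3(BJ)/ma-def2-SVP (with p functions on hydrogen) in a conductor-like polarizable continuum model of acetonitrile. Beside it stands a 21.6 kcal/mol barrier in electronic energy above the complex of the two partners at ωB97M-V/def2-TZVP//B3LYP-D3(BJ)/ma-def2-SVP (with p functions on hydrogen) in a conductor-like polarizable continuum model of acetonitrile.

On the height, the blind forecast of 20.0 kcal/mol for the barrier in electronic energy above the complex of the two partners at B3LYP-D3(BJ)/ma-def2-SVP (with p functions on hydrogen) in a conductor-like polarizable continuum model of acetonitrile lies 6.7 kcal/mol over the calculated value. As for the position of the transition state, the blind forecast that the transition state would be late does not hold: judged by how far the bond changes have come, the transition state is central. Do the two bonds change together or one after the other? The forecast that C9-Br1 would change before S5-C9 along the path has the numbers leaning in its favour: the bond orders put C9-Br1 ahead, though the lead is not large enough on every measure for a firm call. The forecast that the path would run in one stage holds: the path runs in one stage.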